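What could the forecaster see, and what not? It could see the structures and the bonds that change, and it could see no energy, no distance and no bond order. The step as drawn is `CC(C)C[C:5](=[O:6])[Si:4](C)(C)C>>CC(C)C[C:5][O:6][Si:4](C)(C)C`. The step drawn here, read from left to right, is a 1,2-shift of silicon from carbon to oxygen in an acylsilane. On the left side Si4 is bonded to C5, which also carries O6 as a carbonyl oxygen and an isobutyl chain. On the right side Si4 is bonded to O6, and C5 has two neighbours: O6 and the first carbon of that chain. Si4-O6 forms, Si4-C5 breaks, and C5-O6 drops to a single bond.

What follows from those drawings alone? The forecaster pictured silicon bridging C5 and O6 with both bonds partly present. The forecaster reasoned that silicon would bind oxygen much more strongly than carbon. It expected that gain to pay for only part of the lost double bond and the two-coordinate carbon. The product should then sit well above the reactant. The forecaster inferred a late transition state from that uphill step. Si4-C5 should be largely broken there, and Si4-O6 should be fairly well on its way. Si4-C5 was expected to stretch well past a normal single bond. Si4-O6 should still be stretched beyond a normal single bond of its kind. The forecaster also guessed a figure for the barrier and for each of the two distances.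

What has to be known first is what kind of point the transition state is. The optimised structure has a single imaginary frequency of 176i cm-1. What does that motion stretch? Si4-O6 makes up 43% of the stretching of the two forming and breaking bonds in the imaginary mode, and Si4-C5 makes up 57% of the stretching of the two forming and breaking bonds in the imaginary mode.

Next come the distances, beginning with the bond that must open. Its starting value is Si4-C5 measuring 1.95 Å at the reactant end of the path. The structure at the top of the path has Si4-C5 measuring 2.06 Å at the transition state, and the forecast of 2.30 Å for Si4-C5 was 0.24 Å too long.

And the bond that must form? The path ends with Si4-O6 measuring 1.75 Å at the product end of the path. The optimised structure at the top has Si4-O6 measuring 1.87 Å at the transition state, and the forecast of 1.95 Å for Si4-O6 was 0.08 Å too long, which counts as a hit.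

A distance is one measure, and a second one is needed for the bonds. By bond order is meant the Wiberg bond order in the IAO basis, by charge the IAO charge, at B3LYP-D3(BJ)/def2-SVP. What do the three bonds look like on that measure? The calculation has Si4-O6 with a bond order of 0.42 at the transition state, next to Si4-C5 with a bond order of 0.47. Beside them stands C5-O6 with a bond order of 1.61. Set against the two ends of the path, Si4-O6 has covered 60% of the way to its product bond order, and Si4-C5 has covered 45% of the way to its product bond order. On average the two forming and breaking bonds stand at 53% of their change in bond order, with a synchronicity of 0.86 at the transition state. Regarding the look of this structure, the blind forecast that the transition state would be late does not hold: this is a central transition state.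

What happens to the charges on the atoms that take part? The migrating silicon has 1.03 e on Si4 at the reactant end of the path, against 1.23 e on Si4 at the transition state. The oxygen has -0.39 e on O6 at the reactant end of the path, against -0.46 e on O6 at the transition state.

That leaves the energies, and these need a convention. Unless something else is named, an energy here is a free energy (harmonic, 1 M) at ωB97X-D/def2-TZVP on geometries from B3LYP-D3(BJ)/def2-SVP in the gas phase, and a barrier is counted from the minimum at the reactant end of the path. How far apart do the two ends lie? They are separated by a reaction energy of 25.6 kcal/mol in free energy (harmonic, 1 M) between the minima at the two ends of the path at ωB97X-D/def2-TZVP//B3LYP-D3(BJ)/def2-SVP in the gas phase. And how high is the pass between them? The calculation gives a barrier in free energy (harmonic, 1 M) above the minimum at the reactant end of the path at ωB97X-D/def2-TZVP//B3LYP-D3(BJ)/def2-SVP in the gas phase that comes to 32.5 kcal/mol. The blind forecast of 29.0 kcal/mol for the barrier in free energy (harmonic, 1 M) above the minimum at the reactant end of the path at ωB97X-D/def2-TZVP//B3LYP-D3(BJ)/def2-SVP in the gas phase was 3.5 kcal/mol too low.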